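`C[C:8](=O)[O:6]/[CH:1]=[N:4]/c1cc(F)cc(F)c1`

Notes to self on this one. C1 carries one hydrogen, is double-bonded to N4 and is singly bonded to O6. N4 bears a phenyl ring with fluorines at both meta positions. O6 links C1 to C8, the carbonyl carbon of an acetyl group. As drawn: `C[C:8](=O)[O:6]/[CH:1]=[N:4]/c1cc(F)cc(F)c1>>C[C:8](=O)[N:4](c1cc(F)cc(F)c1)[CH:1]=[O:6]`. As drawn, from left to right, this step is a Mumm rearrangement.

Reading across the arrow, N4-C8 forms and O6-C8 breaks. C1-N4 drops to a single bond and C1-O6 rises to a double bond.

From the structures one would expect N4 to attack C8 with its lone pair, as in an addition to an ester carbonyl. The angles at C8 should be poor for making one bond and breaking the other. The difluorophenyl group was expected to make N4 a poorer nucleophile, and that should push the barrier up relative to an alkyl imine. The forecaster reasoned that the step should run clearly downhill, with two carbonyl groups on one nitrogen in the product set against an ester and an imine. It argued that amide-type donation should beat ester donation, and it judged that a carbon-oxygen double bond should outdo a carbon-nitrogen one. The aryl group was expected to compete for the nitrogen lone pair, and that would temper the gain.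

Now the height of the climb. Here the level is ωB97M-V/def2-TZVP//B3LYP-D3(BJ)/def2-SVP in the gas phase, energies are told in electronic energy and a barrier is measured from the reactant at its lowest located minimum, save where something else is named. The calculation finds a barrier of 20.6 kcal/mol at ωB97M-V/def2-TZVP//B3LYP-D3(BJ)/def2-SVP in the gas phase, in electronic energy, above the reactant at its lowest located minimum for this saddle point. The blind forecast of 33.0 kcal/mol for the barrier in electronic energy above the reactant at its lowest located minimum at ωB97M-V/def2-TZVP//B3LYP-D3(BJ)/def2-SVP in the gas phase came out 12.4 kcal/mol too high.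

The zero can also sit at the minimum at the reactant end of the path, and counting from there gives a barrier of 20.6 kcal/mol at ωB97M-V/def2-TZVP//B3LYP-D3(BJ)/def2-SVP in the gas phase, in electronic energy, above the minimum at the reactant end of the path.

Next, hold the geometries fixed and vary the level. With the saddle point and the minima on both sides kept as optimised at B3LYP-D3(BJ)/def2-SVP, the barrier in electronic energy above the reactant at its lowest located minimum in the gas phase comes to 18.5 kcal/mol at B3LYP-D3(BJ)/def2-SVP, 19.2 kcal/mol at B3LYP/6-31G(d), 18.7 kcal/mol at PBE0-D3(BJ)/def2-SVP, 18.2 kcal/mol at PBE0-D3(BJ)/def2-TZVP and 20.6 kcal/mol at ωB97M-V/def2-TZVP. Three shifts are worth noting, one at a time. With B3LYP-D3(BJ)/def2-SVP as the reference, B3LYP/6-31G(d)//B3LYP-D3(BJ)/def2-SVP moves the barrier, counted from the reactant at its lowest located minimum, by no more than 0.7 kcal/mol, in electronic energy in the gas phase: the two values count as about the same. Second, with B3LYP-D3(BJ)/def2-SVP as the reference, PBE0-D3(BJ)/def2-SVP//B3LYP-D3(BJ)/def2-SVP moves the barrier, counted from the reactant at its lowest located minimum, by no more than 0.2 kcal/mol, in electronic energy in the gas phase: the two values count as about the same. Third, with B3LYP-D3(BJ)/def2-SVP as the reference, PBE0-D3(BJ)/def2-TZVP//B3LYP-D3(BJ)/def2-SVP moves the barrier, counted from the reactant at its lowest located minimum, by no more than 0.3 kcal/mol, in electronic energy in the gas phase: the two values count as about the same.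

Now where the step leads. The step has a -15.2 kcal/mol reaction energy at B3LYP-D3(BJ)/def2-SVP in the gas phase, in electronic energy, between the minima at the two ends of the path. It also has a -13.5 kcal/mol reaction energy at ωB97M-V/def2-TZVP//B3LYP-D3(BJ)/def2-SVP in the gas phase, in electronic energy, between the minima at the two ends of the path. The calculation adds a -13.5 kcal/mol reaction energy at ωB97M-V/def2-TZVP//B3LYP-D3(BJ)/def2-SVP in the gas phase, in electronic energy, between the reactant and the product, each at its lowest located minimum. The blind forecast of -14.0 kcal/mol for the reaction energy in electronic energy between the reactant and the product, each at its lowest located minimum at ωB97M-V/def2-TZVP//B3LYP-D3(BJ)/def2-SVP in the gas phase came out 0.5 kcal/mol too low, which counts as a hit.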